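Here is case A: `CS(=O)(=O)Nc1cccc(-c2nc(N)[c:8]([C:9]#N)[c:1](-[c:7]3[cH:3]ccc[c:6]3[Br:2])[cH:4]2)c1`. I start at the methylsulfonyl end. Its sulfur holds a nitrogen, and that nitrogen sits on a benzene ring. Meta to it, the ring bonds to a pyridine. I pass the ring nitrogen, then the carbon with the amino group, then C8, and I land on C1. There C7 of another benzene ring hangs on. C7-C1 is my bond.

Here is case B: `N#[C:11][c:14]1c(N)nc(-c2nc3ccccc3[nH]2)[cH:19][c:12]1-[c:20]1[c:17]([OH:16])cc(Cl)c[cH:18]1`. I start at the benzimidazole end. The carbon between its nitrogens bonds to a pyridine. I step over C19 and land on C12. There C20 of a benzene ring hangs on, with a chlorine para to C20. C12-C20 is my bond.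

Behind both energies and geometries stands OrbMol v2, a neural network potential. At the moving part, the pyridine sides look alike. The benzene sides differ: a halogen in case A, a hydroxy group in case B. In each the step is the passage of two linked aromatic rings through a common plane.

I take case A first. Of the four atoms beside the axis of case A, C6 bears a bromine, C3 bears a hydrogen, C8 bears a cyano group and C4 bears a hydrogen. At the saddle point C6 of case A faces C4 and C3 faces C8. At the transition state the angle between the two ring planes of case A comes to 2°; it is about 65° in the first minimum and about 65° in the second minimum. At the transition state the dihedral angle C6-C7-C1-C8 of case A comes to -178°. Now I check the contacts. Where C6 of case A passes C4, the nearest approach is Br2···H4 at 2.29 Å. At the saddle point, where C3 of case A meets C8, H3···C9 is down to 2.02 Å. Then I read the frame. At the saddle point C7-C1 of case A comes to 1.51 Å; it is 1.48 Å in the first minimum and 1.49 Å in the second minimum. The angle C3-C7-C1 of case A goes from 119° in the first minimum to 118° at the saddle and to 119° in the second minimum.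

I walk case B the same way. Of the four atoms beside the axis of case B, C14 bears a cyano group, C19 bears a hydrogen, C17 bears a hydroxy group and C18 bears a hydrogen. At the saddle point C14 of case B faces C18 and C19 faces C17. The twist of one ring against the other of case B goes from about 55° in the first minimum to 0° at the transition state and to about 55° in the second minimum. The torsion angle C14-C12-C20-C17 of case B is 180° in the transition structure. My eye goes to the tight spots. At the saddle point, where C14 of case B meets C18, C11···H18 is down to 2.08 Å. Where C19 of case B passes C17, the nearest approach is H19···O16 at 1.98 Å. I finish with the frame here too. C12-C20 of case B reads 1.50 Å in the transition structure, against 1.48 Å in the first minimum and 1.48 Å in the second minimum. The angle C12-C20-C18 of case B is 121° at all three points.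

The potential aims to copy ωB97M-V/def2-TZVPD. I turn to the energies now. Gas-phase electronic energy is meant, counted from the starting minimum. I write down a 12.9 kcal/mol barrier for case A and a barrier of 7.8 kcal/mol for case B. A single starting conformer stands behind each barrier. I look at the far ends too. The end of case A lies at 0.1 kcal/mol against the start, which counts as level. The end of case B lies at 0.1 kcal/mol against the start, which counts as level. Each molecule has one computed saddle point here, and others may exist. I set the pair side by side. Case B passes over a barrier 5.1 kcal/mol lower than that of case A. I add a caution to my notes. These molecules differ in more than the groups beside the axis.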